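How high is the barrier of the step `C[C:8]([CH3:4])=[C:1](c1ccccc1)[CH:5]=[O:7]>>C[C:8](=[CH2:4])/[C:1](c1ccccc1)=[CH:5]\[OH:7]`, and what does it say for a next step of its class?

The H4-O7 bond has to be made and the H4-C4 bond has to be broken. The step drawn here, read from left to right, is a [1,5] sigmatropic shift of hydrogen from a methyl group, cis to the carbonyl group, to the oxygen of an enone or enal, giving a dienol.

The reactant is an aldehyde: C5 carries one hydrogen and is double-bonded to O7. C5 is joined to C1, which bears a phenyl ring and is double-bonded to C8. C8 carries two methyl groups, and C4 is the carbon of the methyl group that holds H4. The reacting atoms make an open chain from C4 through C8, C1 and C5 to O7, with H4 moving from one end of it to the other. In the product, O7 bears the former H4 as a hydroxyl group. C4-C8 rises to a double bond, which makes C4 a methylene end on C8. C1-C5 rises to a double bond, and C5 now bears the hydroxyl oxygen and its one hydrogen. C8-C1 drops to a single bond, and so does C5-O7.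

On geometries from B3LYP-D3(BJ)/def2-SVP throughout: electronic energies in the gas phase, with barriers from the reactant at its lowest located minimum. This step's barrier is 25.6 kcal/mol at B3LYP-D3(BJ)/def2-SVP and 26.7 kcal/mol at B3LYP-D3(BJ)/def2-TZVP: it moves by +1.1 kcal/mol. The moves of 225 steps computed alike in its class have the median +1.1 kcal/mol; eight of ten are found in the span from +0.7 kcal/mol to +1.7 kcal/mol: this step lies inside that span. For a next step of this class computed alike, add the class's median to its barrier at B3LYP-D3(BJ)/def2-SVP and allow 0.6 kcal/mol either way for the barrier at B3LYP-D3(BJ)/def2-TZVP: in the class itself that held for eight of ten or more of the steps. Left as they are, this step's two barriers are 1.1 kcal/mol apart; adding the median gives 26.7 kcal/mol and leaves 0.0 kcal/mol: within the allowance. The 225 steps counted include this step.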